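`C[N:1]=[C:10]=[N:5]CC#N.C[C:6](=[O:9])[OH:4]`

Student: What changes in this step when the cyanomethyl group on N5 is replaced by a 2-furyl group?

Tutor: Begin with the drawings, and take your time over them. The cyanomethyl member is `C[N:1]=[C:10]=[N:5]CC#N.C[C:6](=[O:9])[OH:4]>>C/[N:1]=[C:10](/[NH:5]CC#N)[O:9][C:6](C)=[O:4]`, and the 2-furyl member is `C[N:1]=[C:10]=[N:5]c1ccco1.C[C:6](=[O:9])[OH:4]>>C/[N:1]=[C:10](/[NH:5]c1ccco1)[O:9][C:6](C)=[O:4]`. In both, a methyl group sits on N1, C10 stands between N1 and N5, and the varied group sits on N5. The cyanomethyl group is a methylene end carrying a cyano group. The 2-furyl group is a five-membered ring with one ring oxygen.

Now read what the step does. The acid hands H4 across: N5-H4 forms and O4-H4 breaks. C10-O9 forms at the central carbon. The change therefore stands on an atom that gains a bond, and one atom away from C10.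

That leaves some open questions. How high is the barrier in each member? How far has each bond come at the transition state? Where does each step end?

Take the energies. For these, the level is ωB97M-V/def2-TZVP//B3LYP-D3(BJ)/def2-SVP in the gas phase and the energies are given in electronic energy, unless something else is named; a barrier is counted from the complex of the two partners. In the calculation, going from the cyanomethyl member to the 2-furyl member raises the barrier in electronic energy above the complex of the two partners at ωB97M-V/def2-TZVP//B3LYP-D3(BJ)/def2-SVP in the gas phase by 2.7 kcal/mol, from 17.5 kcal/mol to 20.2 kcal/mol.

Next, look inside the two transition states. For this part, bond orders are Wiberg bond orders in the IAO basis and charges are IAO charges, at B3LYP-D3(BJ)/def2-SVP. The varied group sits on N5. The bond to ask about next is N5-H4. How far has it come? The share of its change in bond order that N5-H4 has made at the transition state of the 2-furyl member, 55%, is larger than that at the transition state of the cyanomethyl member, 49%.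

H4 is leaving O4 in the same step. What about O4-H4? The share of its change in bond order that O4-H4 has made at the transition state of the 2-furyl member, 55%, is larger than that at the transition state of the cyanomethyl member, 49%. How do these two bonds stand within each member? N5-H4 and O4-H4 are about equally far along at the transition state of the cyanomethyl member, and N5-H4 and O4-H4 are about equally far along at the transition state of the 2-furyl member.

Then comes C10-O9. In the 2-furyl member, at the transition state of the 2-furyl member, C10-O9 is less advanced than N5-H4, and O4-H4 is further along than C10-O9 at the transition state of the 2-furyl member. Across the pair, the two members are about the same in the share of its change in bond order that C10-O9 has made, the charge on C10, the charge on O9, the charge on O4 and the charge on H4, all at the transition state.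

What charge does the atom carrying the group hold? The charge on N5 at the transition state of the 2-furyl member, -0.31 e, is more positive than that at the transition state of the cyanomethyl member, -0.35 e. And the position of the saddle point along the path? The transition state is central in both members.

Where does each step end? The reaction energy in electronic energy between the minima at the two ends of the path at ωB97M-V/def2-TZVP//B3LYP-D3(BJ)/def2-SVP in the gas phase for the 2-furyl member, -3.7 kcal/mol, is higher than that for the cyanomethyl member, -10.0 kcal/mol.

One pair of barriers remains for you to set beside the first two. The cyanomethyl member has a 15.2 kcal/mol barrier in electronic energy above the complex of the two partners at B3LYP-D3(BJ)/def2-SVP in the gas phase for the cyanomethyl member. The 2-furyl member has an 18.1 kcal/mol barrier in electronic energy above the complex of the two partners at B3LYP-D3(BJ)/def2-SVP in the gas phase for the 2-furyl member.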